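Note to self, bonds to begin with. The step is `C1CC1/[CH:8]=[CH:2]/[CH:5]=[CH2:1].FC[CH:7]=[O:4]>>FC[C@@H:7]1[C@H:8](C2CC2)[CH:2]=[CH:5][CH2:1][O:4]1`. Two bonds have to be made, C8-C7 and C1-O4. Nothing is drawn as broken outright: C7-O4 drops to a single bond, C8-C2 drops to a single bond, C5-C1 drops to a single bond, and C2-C5 rises to a double bond. C8 carries the cyclopropyl ring and C7 carries the fluoromethyl group; these two carbons end up as neighbours in the new ring, and O4 sits between C7 and C1. At the transition state the reacting atoms form a ring of six atoms, and the shape is endo.

As drawn, from left to right, this step is a hetero-Diels-Alder reaction of a diene with a heterodienophile.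

What I want to pin down is what "the barrier" of this one saddle point means. How high is it? Which way does the figure move from one kind of energy to the next? How far apart do different levels lie on the same structures? What does a continuum medium do to it?

The convention for these notes comes now: what follows is electronic energy at ωB97M-V/def2-TZVP on geometries from B3LYP-D3(BJ)/def2-SVP in the gas phase, with each barrier counted from the separated molecules, wherever nothing else is named. On that footing the calculation has a barrier that comes to 23.4 kcal/mol in electronic energy above the separated molecules at ωB97M-V/def2-TZVP//B3LYP-D3(BJ)/def2-SVP in the gas phase.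

Now the kinds of energy, one at a time. Zero-point energy comes in next, giving a barrier that comes to 26.1 kcal/mol in electronic energy with zero-point energy above the separated molecules at ωB97M-V/def2-TZVP//B3LYP-D3(BJ)/def2-SVP in the gas phase. Enthalpy is the next kind, with a barrier that comes to 24.8 kcal/mol in enthalpy above the separated molecules at ωB97M-V/def2-TZVP//B3LYP-D3(BJ)/def2-SVP in the gas phase. Free energy comes after that, and the harmonic version has a barrier that comes to 40.0 kcal/mol in free energy (harmonic, 1 atm) above the separated molecules at ωB97M-V/def2-TZVP//B3LYP-D3(BJ)/def2-SVP in the gas phase. Treating the low modes separately gives a barrier that comes to 40.1 kcal/mol in free energy (low modes after Grimme, 1 atm) above the separated molecules at ωB97M-V/def2-TZVP//B3LYP-D3(BJ)/def2-SVP in the gas phase.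

A standard state for dissolved species is the reference concentration at which each species is taken to be present. On that concentration footing the harmonic treatment has a barrier that comes to 38.1 kcal/mol in free energy (harmonic, 1 M) above the separated molecules at ωB97M-V/def2-TZVP//B3LYP-D3(BJ)/def2-SVP in the gas phase. The low-mode treatment on the same footing has a barrier that comes to 38.3 kcal/mol in free energy (low modes after Grimme, 1 M) above the separated molecules at ωB97M-V/def2-TZVP//B3LYP-D3(BJ)/def2-SVP in the gas phase.

Back to bare electronic energy for the levels. Level after level on the same structures (the saddle point and the minima on both sides, from B3LYP-D3(BJ)/def2-SVP), the barrier in electronic energy above the separated molecules in the gas phase reads 17.4 kcal/mol at B3LYP-D3(BJ)/def2-SVP, 21.5 kcal/mol at M06-2X/6-311+G(d,p), 20.5 kcal/mol at ωB97X-D/def2-SVP, 25.3 kcal/mol at ωB97X-D/def2-TZVP and 23.4 kcal/mol at ωB97M-V/def2-TZVP. Each one also needs its gap to the geometry's own level. For the first of these, with B3LYP-D3(BJ)/def2-SVP as the reference, M06-2X/6-311+G(d,p)//B3LYP-D3(BJ)/def2-SVP gives a barrier, counted from the separated molecules, that is 4.1 kcal/mol higher, in electronic energy in the gas phase. Next on my list, with B3LYP-D3(BJ)/def2-SVP as the reference, ωB97X-D/def2-SVP//B3LYP-D3(BJ)/def2-SVP gives a barrier, counted from the separated molecules, that is 3.1 kcal/mol higher, in electronic energy in the gas phase. The remaining one: with B3LYP-D3(BJ)/def2-SVP as the reference, ωB97X-D/def2-TZVP//B3LYP-D3(BJ)/def2-SVP gives a barrier, counted from the separated molecules, that is 7.9 kcal/mol higher, in electronic energy in the gas phase.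

Last, the continuum media. First on my list of these, the barrier, counted from the separated molecules, rises by 1.5 kcal/mol on the way from the gas phase into the SMD (solvation model based on density) continuum model of toluene, at B3LYP-D3(BJ)/def2-SVP, in electronic energy. Next, the barrier, counted from the separated molecules, rises by 2.2 kcal/mol on the way from the gas phase into the SMD (solvation model based on density) continuum model of acetonitrile, at B3LYP-D3(BJ)/def2-SVP, in electronic energy. To close the list, the barrier, counted from the separated molecules, rises by 1.9 kcal/mol on the way from the gas phase into a conductor-like polarizable continuum model of acetonitrile, at B3LYP-D3(BJ)/def2-SVP, in electronic energy.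

Where does the step lead? The product is `FC[C@H]1OCC=C[C@H]1C1CC1`. The step has a reaction energy that comes to -19.4 kcal/mol in electronic energy between the minima at the two ends of the path at B3LYP-D3(BJ)/def2-SVP in the gas phase. It also has a reaction energy that comes to -21.8 kcal/mol in electronic energy between the minima at the two ends of the path at ωB97M-V/def2-TZVP//B3LYP-D3(BJ)/def2-SVP in the gas phase.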